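Study notes, groups at the reacting atoms first, as drawn in `CCC[C:5](/[CH:1]=[N:8]/C)=[N+:9]=[N-:3]>>CCC[c:5]1[cH:1][n:8](C)[n:3][n:9]1`. As drawn, from left to right, this step is a ring closure of an alpha-diazoimine to a 1,2,3-triazole. In the reactant, C5 carries the propyl chain and the diazo group, whose central nitrogen N9 is formally positive and whose terminal nitrogen N3 is formally negative. C5 is also bonded to C1, a carbon bearing one hydrogen and double-bonded to the imine nitrogen N8. N8 carries a methyl group. N8-N3 forms, and that new bond closes a five-membered ring of C5, C1, N8, N3 and N9. C1-C5 rises to a double bond, and N8-C1 and C5-N9 each drop to a single bond. N8 now bears N3, C1 and the methyl group, and N3 and N9 carry no formal charge. Counted from the reactant at its lowest located minimum: electronic energies, gas phase, geometries from B3LYP-D3(BJ)/def2-SVP throughout. From B3LYP-D3(BJ)/def2-SVP to B3LYP-D3(BJ)/def2-TZVP this step's barrier goes from 10.2 kcal/mol to 10.9 kcal/mol: by +0.7 kcal/mol. In its class, 80 steps computed alike, the same change comes to +1.0 kcal/mol in the median and to between +0.5 kcal/mol and +1.3 kcal/mol in eight of ten: this step lies inside that span. What carries over to a next step computed alike is the barrier at B3LYP-D3(BJ)/def2-SVP plus the class's median, with an allowance of 0.5 kcal/mol, as an estimate of the barrier at B3LYP-D3(BJ)/def2-TZVP: of the steps counted, eight of ten or more bear that out. Left as it stands, this step's 10.2 kcal/mol at B3LYP-D3(BJ)/def2-SVP lies 0.7 kcal/mol from its barrier at B3LYP-D3(BJ)/def2-TZVP; once the median is added the distance is 0.3 kcal/mol (the sum: 11.2 kcal/mol): within the allowance. This step is one of the 80 steps counted.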